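In `c1ccc([C:1]#[N+:2][CH2-:9])cc1`, C1 carries a phenyl ring and is bonded to N2, which bears a formal positive charge. C9, on the other side of N2, is a methylene carbon with a formal negative charge and no further substituent. In `COC(=O)C[C:4]#[CH:6]`, the two alkyne carbons differ: C6 carries one hydrogen, while C4 carries a methylene group that leads on to the methyl ester group.

What becomes of these two molecules? Written out with the same labels, the step is `c1ccc([C:1]#[N+:2][CH2-:9])cc1.COC(=O)C[C:4]#[CH:6]>>COC(=O)C[C:4]1=[CH:6][C:1](c2ccccc2)=[N:2][CH2:9]1`. C1 joins C6 and C9 joins C4, so the new bonds are C1-C6 and C9-C4. The product ring holds four carbons and one nitrogen, the phenyl ring stays on C1, the ester side chain stays on C4, and neither formal charge remains. The step drawn here, read from left to right, is a 1,3-dipolar cycloaddition of a nitrile ylide to an alkyne.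

Where does the saddle point of this step come from? The saddle point and the minima on both sides were optimised at B3LYP-D3(BJ)/def2-SVP. Every other level here is a single point on those geometries. That leaves three questions open. What does each other level do to the barrier, and by how much? How high is the barrier at each level? What becomes of the reaction energy?

Unless the sentence names something else, read every energy as electronic energy at B3LYP-D3(BJ)/def2-SVP in the gas phase and every barrier as measured from the separated molecules.

The dispersion term of the geometry's own level comes first. At B3LYP-D3(BJ)/def2-SVP, in electronic energy, the D3(BJ) dispersion term lowers the barrier, counted from the separated molecules, by 6.4 kcal/mol. A change of functional with the basis set held comes next. Going from B3LYP-D3(BJ)/def2-SVP to ωB97X-D/def2-SVP//B3LYP-D3(BJ)/def2-SVP, in electronic energy in the gas phase, raises the barrier, counted from the separated molecules, by 2.6 kcal/mol. Then the basis set changes as well. Going from B3LYP-D3(BJ)/def2-SVP to ωB97X-D/def2-TZVP//B3LYP-D3(BJ)/def2-SVP, in electronic energy in the gas phase, raises the barrier, counted from the separated molecules, by 4.1 kcal/mol. Two further levels remain, each on the basis set of the last step. Going from B3LYP-D3(BJ)/def2-SVP to M06-2X/def2-TZVP//B3LYP-D3(BJ)/def2-SVP, in electronic energy in the gas phase, raises the barrier, counted from the separated molecules, by 3.6 kcal/mol. Going from B3LYP-D3(BJ)/def2-SVP to PBE0-D3(BJ)/def2-TZVP//B3LYP-D3(BJ)/def2-SVP, in electronic energy in the gas phase, moves the barrier, counted from the separated molecules, by 0.6 kcal/mol: the two values count as about the same.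

How high is the barrier, then? The calculation arrives at a barrier that comes to 4.7 kcal/mol above the separated molecules, in electronic energy at B3LYP-D3(BJ)/def2-SVP in the gas phase. Taken in the same order, the next value is a barrier that comes to 11.1 kcal/mol above the separated molecules, in electronic energy at B3LYP/def2-SVP//B3LYP-D3(BJ)/def2-SVP in the gas phase. Then comes a barrier that comes to 7.3 kcal/mol above the separated molecules, in electronic energy at ωB97X-D/def2-SVP//B3LYP-D3(BJ)/def2-SVP in the gas phase. With the basis set changed, the value is a barrier that comes to 8.8 kcal/mol above the separated molecules, in electronic energy at ωB97X-D/def2-TZVP//B3LYP-D3(BJ)/def2-SVP in the gas phase. The order ends with a barrier that comes to 8.3 kcal/mol above the separated molecules, in electronic energy at M06-2X/def2-TZVP//B3LYP-D3(BJ)/def2-SVP in the gas phase and a barrier that comes to 5.3 kcal/mol above the separated molecules, in electronic energy at PBE0-D3(BJ)/def2-TZVP//B3LYP-D3(BJ)/def2-SVP in the gas phase.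

And the reaction energy, from the separated reactants to the product? The step comes out with a reaction energy of -96.0 kcal/mol between the separate, relaxed molecules of the two sides, in electronic energy at B3LYP-D3(BJ)/def2-SVP in the gas phase. Next in the order is a reaction energy of -89.1 kcal/mol between the separate, relaxed molecules of the two sides, in electronic energy at B3LYP/def2-SVP//B3LYP-D3(BJ)/def2-SVP in the gas phase. Then come a reaction energy of -103.6 kcal/mol between the separate, relaxed molecules of the two sides, in electronic energy at ωB97X-D/def2-SVP//B3LYP-D3(BJ)/def2-SVP in the gas phase and a reaction energy of -97.7 kcal/mol between the separate, relaxed molecules of the two sides, in electronic energy at ωB97X-D/def2-TZVP//B3LYP-D3(BJ)/def2-SVP in the gas phase. The order ends with a reaction energy of -93.5 kcal/mol between the separate, relaxed molecules of the two sides, in electronic energy at M06-2X/def2-TZVP//B3LYP-D3(BJ)/def2-SVP in the gas phase and a reaction energy of -101.9 kcal/mol between the separate, relaxed molecules of the two sides, in electronic energy at PBE0-D3(BJ)/def2-TZVP//B3LYP-D3(BJ)/def2-SVP in the gas phase.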